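`F[C:2]([CH:10]=[C:9]=[O:5])=[O:3].C[C:6](C(F)(F)F)=[O:8]>>C[C@:6]1(C(F)(F)F)[O:3][C:2](F)=[CH:10][C:9](=[O:5])[O:8]1`

`Clc1ccc([C:2]([CH:10]=[C:9]=[O:5])=[O:3])cc1.C[C:6](C(F)(F)F)=[O:8]>>C[C@@:6]1(C(F)(F)F)[O:3][C:2](c2ccc(Cl)cc2)=[CH:10][C:9](=[O:5])[O:8]1`

The two reactions shown share their class: either one, taken from left to right as drawn, is a [4+2] cycloaddition of an alpha-oxoketene with a carbonyl compound to a 1,3-dioxin-4-one.

One swap separates the two drawings: the fluoro member has a fluorine atom on C2, and the 4-chlorophenyl member has a benzene ring there instead, attached to C2 through one ring carbon and carrying chlorine at the para position. Now the left-hand side, for both. Two molecules stand there. In the ketene partner, C2 is double-bonded to O3 and singly bonded to C10; C10 is double-bonded to C9, and C9 to O5. The ketone partner has a methyl group and a trifluoromethyl group on C6, and C6 is double-bonded to O8. The right-hand side is one molecule, built on a six-membered ring: O3, C2, C10, C9, O8, C6, and back to O3. Two bonds form, O3-C6 and C9-O8. No pair of atoms joined on the left comes apart. O3-C2, C10-C9 and C6-O8 each drop to a single bond, and C2-C10 rises to a double bond. Note for later: the swapped group stands on C2 on both sides, directly on an atom whose bonds change. On the left C2 is the carbonyl carbon, and on the right it is a ring carbon. O3, one end of a new bond, is next to C2; C9, one end of the other, lies two bonds from C2.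

Structures are not part of the comparison: reactants and products are those optimised at B3LYP-D3(BJ)/def2-SVP for both levels; right-hand side less left-hand side, taken between the separate, relaxed molecules of the two sides: that is either member's reaction energy; only the level changes; the reaction energies stay electronic and in the gas phase; which member has the lower, that is the more negative, reaction energy is said only for differences above 1.0 kcal/mol.

The reaction energies at B3LYP/def2-SVP are -12.5 kcal/mol (the fluoro member) and -26.3 kcal/mol (the 4-chlorophenyl member): a difference of 13.8 kcal/mol, and the 4-chlorophenyl member lies lower.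

Taken at B3LYP-D3(BJ)/def2-SVP, the reaction energy is -18.6 kcal/mol in the fluoro member's case and -33.3 kcal/mol in the 4-chlorophenyl member's: the 4-chlorophenyl member is lower in reaction energy by 14.7 kcal/mol.

The difference, the 4-chlorophenyl member's reaction energy less the fluoro member's, is what a formal exchange would cost or give: the 4-chlorophenyl member's reaction forwards together with the fluoro member's backwards.

The fluoro member's reaction energy shifts by -6.1 kcal/mol between B3LYP/def2-SVP and B3LYP-D3(BJ)/def2-SVP; the 4-chlorophenyl member's shifts by -7.0 kcal/mol; the difference between the two changes by 0.9 kcal/mol, from -13.8 kcal/mol to -14.7 kcal/mol.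

The count for this class covers 824 pairs built from 468 reactions: 0.5 kcal/mol is the median size of a difference's change, 5.6 kcal/mol that of a reaction energy's shift; in eight pairs out of ten the change is 1.1 kcal/mol or less; 568 pairs can be ranked at B3LYP/def2-SVP, and at B3LYP-D3(BJ)/def2-SVP the ranking is unchanged in 499, reversed in 1 and lost, as too close, in 68; this pair was itself counted.

If the pair is a new one of this class, the difference at B3LYP/def2-SVP serves as the estimate at B3LYP-D3(BJ)/def2-SVP, to within 1.1 kcal/mol eight times out of ten; the ranking is kept in 499 of 568 ranked pairs; single reaction energies are shifted at least twice as much, 5.6 kcal/mol against 0.5 kcal/mol in the median; agreement between the two settings is counted; the accuracy of either level is a separate matter.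

Carried over unchanged, this pair's difference would be off by 0.9 kcal/mol, within the 1.1 kcal/mol allowed; and the 4-chlorophenyl member keeps the lower reaction energy from B3LYP/def2-SVP to B3LYP-D3(BJ)/def2-SVP.

How often such an estimate holds was counted on some computed cases of the class; for further cases it may hold less often.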